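`CC(=O)OCC[C:8]1(F)[N:1]=[N:9]1`

The bonds to break are C8-N1 and C8-N9 in `CC(=O)OCC[C:8]1(F)[N:1]=[N:9]1>>CC(=O)OCC[C:8]F.[N:1]#[N:9]`, and the drawing marks no new bond between atoms that start apart. As drawn, from left to right, this step is a loss of dinitrogen from a diazirine to a carbene. The reactant, `CC(=O)OCC[C:8]1(F)[N:1]=[N:9]1`, carries a three-membered ring of one carbon and two nitrogens. C8 is the ring carbon, and N1 and N9 are the ring nitrogens, joined to each other by a double bond. Outside the ring, C8 bears one fluorine and a chain of two methylene groups. That chain ends at the oxygen of an acetate ester, whose carbonyl carbon carries a methyl group. C8 has no hydrogen on it, and N1 and N9 bear no substituent. C8-N1 and C8-N9 are single bonds as drawn, and both go in this step, which opens the ring and takes N1 and N9 away as one molecule. In that molecule, `[N:1]#[N:9]`, N1-N9 is a triple bond. In the other product, `CC(=O)OCC[C:8]F`, C8 has two bonds, one to fluorine and one to the chain. The two barriers told here count from the reactant at its lowest located minimum; in this class one molecule passes through the saddle point; all at B3LYP-D3(BJ)/def2-SVP in the gas phase, the geometries and harmonic frequencies too. At absolute zero the vibrations still hold energy, the zero-point energy; its change up to the saddle point corrects the electronic barrier. A barrier of 33.5 kcal/mol with zero-point energy stands beside this step's electronic barrier of 35.9 kcal/mol: the correction is -2.4 kcal/mol. The class is counted over 106 steps: their median correction is -2.2 kcal/mol, and four in five of them fall between -2.4 kcal/mol and -1.7 kcal/mol; the step told here lies at the lower end of that range. With 2.2 kcal/mol taken off, the electronic barrier met the barrier with zero-point energy within 0.5 kcal/mol in at least four of five counted steps; the same serves for a further step of the class. 35.9 kcal/mol less 2.2 kcal/mol leaves 33.7 kcal/mol; computed: 33.5 kcal/mol; the gap, 0.2 kcal/mol, lies inside the margin.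

How often such an estimate holds was counted on some computed cases of the class; for further cases it may hold less often.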